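The forecaster saw the drawn structures, the bonds that change, the level and the medium, and it saw no number of any kind. The reaction as drawn is `N#C[C:2]1=[C:5](Oc2ccccc2)[C@@H:3]2O[C@H:8]1[CH:4]=[CH:1]2>>N#C[c:2]1[c:5](Oc2ccccc2)[cH:3]o[cH:8]1.[CH:1]#[CH:4]`. The step drawn here, read from left to right, is a retro-Diels-Alder loss of an alkyne from a 7-oxanorbornadiene to a furan.

In the reactant, C2 carries the cyano group and C5 carries the phenoxy group, and these two carbons share a double bond. C3 and C8 are the bridgeheads, linked to each other through the ring oxygen. C3 is also bonded to C5 and C1, and C8 is also bonded to C2 and C4. C4 and C1 share another double bond and form an unsubstituted bridge. The bonds that break are C3-C1 and C8-C4. The bridge leaves as acetylene, and C2, C5, C3, the oxygen and C8 remain as the furan ring.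

The forecaster reasoned that opening the bicyclic frame and forming the furan would largely offset the cost of making a high-energy triple bond. From that balance, a central transition state should result, midway between reactant and products. The forecaster reasoned that the barrier should be set by an alkyne without substituents and by a furan that develops only as the bonds lengthen. Both breaking bonds should stretch to a similar degree, with mild asynchrony from the unsymmetrical substitution. The forecaster reasoned that C3-C1 should be a little longer than C8-C4 because the phenoxy-bearing C5 could better support positive character at C3, a premise that is probably mistaken, since donation from the phenoxy group through the C5-C2 double bond would support positive character at C8 instead.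

Along the computed reaction coordinate, the path runs in one stage. The optimised reactant has a C3-C1 distance of 1.55 Å at the reactant end of the path and a C8-C4 distance of 1.55 Å. The saddle point has a C3-C1 distance of 2.24 Å at the transition state; the forecast of 2.22 Å for C3-C1 came out 0.02 Å too short, which counts as a hit. The second breaking bond appears in the same structure with a C8-C4 distance of 2.13 Å; the forecast of 2.15 Å for C8-C4 came out 0.02 Å too long, which counts as a hit. C3-C1 at the transition state, 2.24 Å, is longer than C8-C4, 2.13 Å.

The electronic picture of that structure comes next. Charges are IAO charges and bond orders are Wiberg bond orders in the IAO basis, at B3LYP-D3(BJ)/def2-SVP. The breaking pair shows a bond order of 0.35 for C3-C1 at the transition state and a bond order of 0.40 for C8-C4. Within the ring, the computed structure has a bond order of 1.28 for C3-C5 and a bond order of 1.24 for C2-C8, beside a bond order of 1.36 for C5-C2. The departing bridge has a bond order of 2.51 for C4-C1. Its two carbons begin with C4 with a charge of -0.14 e at the reactant end of the path and C1 with a charge of -0.16 e. The saddle point then carries C4 with a charge of -0.22 e at the transition state and C1 with a charge of -0.22 e. C3-C1 has covered 64% of the way to its product bond order, and C8-C4 has covered 59% of the way to its product bond order. On average the two breaking bonds stand at 62% of their change in bond order. On the position of the saddle point along the path: the blind forecast that the transition state would be central does not hold: the transition state is late.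

The energy of the step remains. Energies are given in free energy (low modes after Grimme, 1 atm) at ωB97M-V/def2-TZVP//B3LYP-D3(BJ)/def2-SVP in the gas phase, unless something else is named, and a barrier is counted from the reactant at its lowest located minimum. For the whole step, the calculation gives a reaction energy of 8.5 kcal/mol in free energy (low modes after Grimme, 1 atm) between the separate, relaxed molecules of the two sides at ωB97M-V/def2-TZVP//B3LYP-D3(BJ)/def2-SVP in the gas phase. The climb to the saddle point is the final question. The barrier in free energy (low modes after Grimme, 1 atm) above the reactant at its lowest located minimum in the gas phase, always with the saddle point and the minima on both sides as optimised at B3LYP-D3(BJ)/def2-SVP, comes to 37.0 kcal/mol at B3LYP-D3(BJ)/def2-SVP, 39.2 kcal/mol at M06-2X/6-311+G(d,p), 38.6 kcal/mol at M06-2X/def2-TZVP, 43.5 kcal/mol at ωB97X-D/6-311+G(d,p) and 42.4 kcal/mol at ωB97M-V/def2-TZVP. The blind forecast of 35.0 kcal/mol for the barrier in free energy (low modes after Grimme, 1 atm) above the reactant at its lowest located minimum at ωB97M-V/def2-TZVP//B3LYP-D3(BJ)/def2-SVP in the gas phase came out 7.4 kcal/mol too low.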